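`C/[C:4](N)=[CH:6]/[C@@:7](C)(N)[CH:9]=O`

Look at the drawn structures with me. C4 carries a methyl group and an amino group, and it is double-bonded to C6, which carries one hydrogen. C7, the neighbour of C6, carries a methyl group, an amino group and a formyl group, whose carbon is C9. Here is the reaction: `C/[C:4](N)=[CH:6]/[C@@:7](C)(N)[CH:9]=O>>C[C@@:4](N)([CH:9]=O)/[CH:6]=[C:7](/C)N`.

What has changed? The formyl group has moved from C7 to C4. C4-C9 forms and C7-C9 breaks, while C7-C6 rises to a double bond and C4-C6 drops to a single bond. How do the atoms lie at the top of the path? At the saddle point, C4, C6, C7 and C9 form a ring of four atoms. That saddle point and the minima on both sides were optimised at B3LYP-D3(BJ)/def2-SVP in the gas phase, and every other level you meet here is a single point on those structures.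

So you have two open questions. How high is the barrier, and how far does that number differ from level to level? What follows is electronic energy at B3LYP-D3(BJ)/def2-SVP in the gas phase wherever nothing else is named, with each barrier counted from the minimum at the reactant end of the path. We start where the structures were optimised, with a 53.4 kcal/mol barrier in electronic energy above the minimum at the reactant end of the path at B3LYP-D3(BJ)/def2-SVP in the gas phase. Beside that barrier stands a reaction energy of 1.8 kcal/mol in electronic energy between the minima at the two ends of the path at B3LYP-D3(BJ)/def2-SVP in the gas phase.

What happens if you take away the dispersion term? This step then shows a 54.0 kcal/mol barrier in electronic energy above the minimum at the reactant end of the path at B3LYP/def2-SVP//B3LYP-D3(BJ)/def2-SVP in the gas phase. With it comes a reaction energy of 2.2 kcal/mol in electronic energy between the minima at the two ends of the path at B3LYP/def2-SVP//B3LYP-D3(BJ)/def2-SVP in the gas phase. At B3LYP-D3(BJ)/def2-SVP, in electronic energy, the D3(BJ) dispersion term moves the barrier, counted from the minimum at the reactant end of the path, by 0.6 kcal/mol, which counts as about the same.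

Next comes a further single point on the structures you already have, and the step now carries a 60.6 kcal/mol barrier in electronic energy above the minimum at the reactant end of the path at M06-2X/def2-TZVP//B3LYP-D3(BJ)/def2-SVP in the gas phase. Alongside it you get a reaction energy of 0.8 kcal/mol in electronic energy between the minima at the two ends of the path at M06-2X/def2-TZVP//B3LYP-D3(BJ)/def2-SVP in the gas phase. Set against B3LYP-D3(BJ)/def2-SVP, M06-2X/def2-TZVP//B3LYP-D3(BJ)/def2-SVP raises the barrier, counted from the minimum at the reactant end of the path, by 7.2 kcal/mol, both in electronic energy in the gas phase.

One single point remains, and here you find a 63.1 kcal/mol barrier in electronic energy above the minimum at the reactant end of the path at ωB97M-V/def2-TZVP//B3LYP-D3(BJ)/def2-SVP in the gas phase. Alongside it stands a reaction energy of 1.0 kcal/mol in electronic energy between the minima at the two ends of the path at ωB97M-V/def2-TZVP//B3LYP-D3(BJ)/def2-SVP in the gas phase. Set against B3LYP-D3(BJ)/def2-SVP, ωB97M-V/def2-TZVP//B3LYP-D3(BJ)/def2-SVP raises the barrier, counted from the minimum at the reactant end of the path, by 9.7 kcal/mol, both in electronic energy in the gas phase.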